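`CCC(=O)[C:3]1=[CH:5][CH:8]=[CH:6][C@H:1]1[SiH3:4]`

The ring carbon C3 carries a propanoyl group, a three-carbon ketone chain joined through its carbonyl carbon, and C3 bears no hydrogen. Its direct ring neighbour C1 carries the silyl group, with silicon labelled Si4, and one hydrogen. The step as drawn is `CCC(=O)[C:3]1=[CH:5][CH:8]=[CH:6][C@H:1]1[SiH3:4]>>CCC(=O)[C@:3]1([SiH3:4])[CH:5]=[CH:8][CH:6]=[CH:1]1`. The step drawn here, read from left to right, is a [1,5]-sigmatropic shift of a silyl group around a cyclopentadiene ring.

The reactant, `CCC(=O)[C:3]1=[CH:5][CH:8]=[CH:6][C@H:1]1[SiH3:4]`, has a five-membered carbon ring that runs C3, C5, C8, C6, C1 and back to C3. C1 is its one saturated ring atom. The ring holds two carbon-carbon double bonds, C3-C5 and C8-C6, joined through the single bond C5-C8, and the ketone carbonyl stands directly on the C3 end of this diene. C5, C8 and C6 each bear one hydrogen. One bond to silicon is exchanged for another: Si4-C1 breaks and Si4-C3 forms, so the silyl group passes to the adjacent ring carbon, the one that holds the propanoyl group. Around the ring, in the same step, C3-C5 drops to a single bond, C5-C8 rises to a double bond, C8-C6 drops to a single bond and C1-C6 rises to a double bond. Every bond to hydrogen stays as drawn, and the propanoyl group keeps all its bonds. The product, `CCC(=O)[C:3]1([SiH3:4])[CH:5]=[CH:8][CH:6]=[CH:1]1`, is a cyclopentadiene with new double bonds C5-C8 and C1-C6; its saturated ring atom is now C3, which bears both the silyl group and the propanoyl group, while C1 bears its hydrogen alone.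

Both barriers are electronic energies in the gas phase, counted from the reactant at its lowest located minimum, on geometries from B3LYP-D3(BJ)/def2-SVP. 13.4 kcal/mol at M06-2X/def2-TZVP, 14.0 kcal/mol at ωB97M-V/def2-TZVP: this step's barrier moves by +0.6 kcal/mol between the two. In its class, 212 steps computed alike, the same change comes to +1.0 kcal/mol in the median and to between +0.7 kcal/mol and +1.1 kcal/mol in eight of ten: this step lies under the lower end of that span. In eight of ten or more of these steps the class's median, added to the barrier at M06-2X/def2-TZVP, gave the barrier at ωB97M-V/def2-TZVP to within 0.3 kcal/mol: on a next step of the class computed alike allow for that much. Held against this step: the sum, 14.4 kcal/mol, lies 0.4 kcal/mol from the barrier at ωB97M-V/def2-TZVP, 14.0 kcal/mol: outside the allowance.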